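Student: In `N[C:8]1=[C:7]([CH2:9][CH:4]=O)C1>>N[C:8]1([CH:4]=O)C[C:7]1=[CH2:9]`, how does the formyl carbon get from one end of the three-carbon unit to the other, and how high is the climb?

Let us begin with what the drawing shows. The reactant `N[C:8]1=[C:7]([CH2:9][CH:4]=O)C1` holds a three-membered ring with a double bond inside it, between C8 and C7. C8 carries the amino group. C7 carries the methylene carbon C9, and on C9 hangs the formyl carbon C4 with its oxygen. In the product `[CH2:9]=[C:7]1C[C:8]1(N)[CH:4]=O` the formyl carbon stands on C8, beside the amino group, and C9 is a methylene end outside the ring.

The list of bond changes is brief. C8-C4 forms. C4-C9 breaks. C7-C9 rises to a double bond, and C8-C7 drops to a single bond. C4, C9, C7 and C8 are the reacting atoms, and at the transition state they make a ring of four atoms.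

What would one expect from the structures alone? A forecaster who saw no numbers reasoned that C4 would slide across the array C9, C7, C8 through a single transition state, and it expected no resting place on the way. The forecaster argued that the two ends of this array should be poorly placed for overlap with C4 at once, so that the old bond would have to give way ahead of the new one. It thought that the amino group and the carbonyl group could make a stretched bond to C4 tolerable. The forecaster judged that the gain from moving the double bond out of the ring should pull the transition state toward the reactant side, and it reasoned that the awkwardness of the shift would push it back toward the middle. For the height, the forecaster expected a costly shift and named a value for the barrier.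

Now we walk the path. Two conventions come in here. For the energies, barriers are counted from the minimum at the reactant end of the path; unless something else is named they are given in electronic energy, in the gas phase, at B3LYP-D3(BJ)/def2-SVP. For the bonds, the charges are IAO charges and the bond orders are of Wiberg's kind, in the IAO basis.

The place to stop is the top, where C4 sits between its old and its new partner: at 44% of the stretch of the path in which the bonds change the electronic energy at B3LYP-D3(BJ)/def2-SVP in the gas phase is 49.2 kcal/mol above the minimum at the reactant end of the path, with C8-C4 at 1.82 Å (bond order 0.51), C4-C9 at 1.88 Å (0.53). The transition state comes at 44% of the stretch of the path in which the bonds change. On the location of the saddle point, the blind forecast that the transition state would be central holds: judged by how far the bond changes have come, the transition state is central.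

How do the two bonds to C4 share the work? The calculation finds that C8-C4 is half changed at 44% of the stretch of the path in which the bonds change, and that C4-C9 is half changed at 46% of that stretch. As to the sequence, the blind forecast that C4-C9 would change before C8-C4 along the path stays open: the calculation does not settle it. The forecast that the path would run in one stage holds: along the path the bonds change in one stage.

Next, look at the end of the stretch, where C4 has settled on C8 and C9 is left as the methylene end: at 100% of the stretch of the path in which the bonds change the electronic energy at B3LYP-D3(BJ)/def2-SVP in the gas phase is 10.2 kcal/mol above the minimum at the reactant end of the path, with C8-C4 at 1.50 Å (bond order 0.95), C4-C9 at 2.49 Å (0.07).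

That leaves your question about the height. The path has a barrier in electronic energy above the minimum at the reactant end of the path at B3LYP-D3(BJ)/def2-SVP in the gas phase that comes to 49.2 kcal/mol. A single-point energy on the same geometries yields a barrier in electronic energy above the minimum at the reactant end of the path at ωB97M-V/def2-TZVP//B3LYP-D3(BJ)/def2-SVP in the gas phase that comes to 49.0 kcal/mol. Regarding the height, the blind forecast of 34.0 kcal/mol for the barrier in electronic energy above the minimum at the reactant end of the path at B3LYP-D3(BJ)/def2-SVP in the gas phase lies 15.2 kcal/mol under the calculated value.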